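Let us put the reactant on the board, `C[c:5]1[c:8](N)[nH][n:3](C)[c:6]1=[O:7]`, and read off what sits where. It is a ring of five atoms. N3 carries a methyl group and is bonded to C6, the carbonyl carbon, whose oxygen is O7. C5 carries a methyl group and stands between C6 and C8. C8 carries the amino group, and on its other side sits the ring nitrogen that bears a hydrogen, which in turn is bonded to N3. Now the product, `C[C:5]([C@@:8]1(N)N[N:3]1C)=[C:6]=[O:7]`. Here N3-C6 breaks and N3-C8 forms. N3, C8 and the nitrogen with the hydrogen then make a ring of three atoms, and C5, C6 and O7 are left as a cumulated chain hanging on C8. The reacting atoms N3, C6, C5 and C8 make a ring of four atoms at the transition state.

What would one say from the structures alone? The forecaster reasoned that the reactant gives up delocalisation over its ring and that the product pays for a small ring and a cumulated chain, so it expected a very costly climb. The forecaster thought that the cleavage at the carbonyl carbon would be helped by O7 and by the methyl group on C5. It reasoned that the closure onto C8 would need N3 to pivot and C8 to pyramidalise, which should be possible only once N3 is free. The breaking should therefore come first and the closing second, in the forecaster's view. The forecaster argued that a product lying so much higher should give a late transition state. From the gap between the two bond events it expected a path in two stages through its single transition state.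

Now we walk the path from the reactant end. Two conventions before any number goes up. On energies, barriers are counted from the minimum at the reactant end of the path; unless something else is named they are given in electronic energy, in the gas phase, at B3LYP-D3(BJ)/def2-SVP. On bonds, the bond orders are of Wiberg's kind, in the IAO basis and the charges are IAO charges.

We begin where the stretch of bond changes opens, and we look at the two distances from N3: at 1% of the stretch of the path in which the bonds change the electronic energy at B3LYP-D3(BJ)/def2-SVP in the gas phase is 39.6 kcal/mol above the minimum at the reactant end of the path, with N3-C8 at 2.22 Å (bond order 0.01), N3-C6 at 1.49 Å (0.93).

Next we go to the top of the path and look at the same two bonds again: at 54% of that stretch the energy is 83.7 kcal/mol, with N3-C8 at 1.72 Å (bond order 0.53), N3-C6 at 1.78 Å (0.52).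

How do the two bonds compare there? The calculation says that N3-C8 and N3-C6 are about equally far along at the transition state. On the sequence: the blind forecast that N3-C6 would change before N3-C8 along the path does not hold: along the path N3-C6 and N3-C8 change together. On the shape of the path: the forecast that the path would run in two stages does not hold: the path runs in one stage. On the position of the top: the forecast that the transition state would be late does not hold: judged by how far the bond changes have come, the transition state is central.

What remains is the height of the climb. The calculation gives an 83.7 kcal/mol barrier in electronic energy above the minimum at the reactant end of the path at B3LYP-D3(BJ)/def2-SVP in the gas phase. With the second functional on the same geometries it gives an 81.7 kcal/mol barrier in electronic energy above the minimum at the reactant end of the path at ωB97M-V/def2-TZVP//B3LYP-D3(BJ)/def2-SVP in the gas phase. On the height: the blind forecast of 65.0 kcal/mol for the barrier in electronic energy above the minimum at the reactant end of the path at B3LYP-D3(BJ)/def2-SVP in the gas phase came out 18.7 kcal/mol too low.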